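`CSC(=S)O[CH2:4][CH2:6][O:5][C:8](C)=[O:3]`

Here you have to make H4-O3 and break H4-C4 and C6-O5, and the reaction as drawn is `CSC(=S)O[CH2:4][CH2:6][O:5][C:8](C)=[O:3]>>CSC(=S)O[CH:4]=[CH2:6].C[C:8](=[O:5])[OH:3]`. The step drawn here, read from left to right, is an ester pyrolysis (syn elimination of an acid from a carboxylic or carbonic ester).

What do you have on the left? One molecule, with a chain of two methylene carbons, C4 and C6. C4 carries the oxygen of a dithiocarbonate group, whose thiocarbonyl carbon also bears a methylthio group. C6 carries O5, the ester oxygen of an acetate. O5 is bonded to C8, and C8 holds the carbonyl oxygen O3 and a methyl group. What do you have on the right? Two molecules: the vinyl dithiocarbonate `[CH2:6]=[CH:4]OC(=S)SC` and acetic acid `C[C:8](=[O:5])[OH:3]`. Where does H4 go? H4 leaves C4 and passes to O3, which is the hydroxyl oxygen of the acid. What becomes of the two carbons of the chain? C4-C6 rises to a double bond, and C6 is now the terminal methylene of the vinyl group. And the acetate unit? C8-O3 drops to a single bond, O5-C8 rises to a double bond, and O5 is the carbonyl oxygen of the acid.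

The geometries come from B3LYP-D3(BJ)/def2-SVP and stay the same at both levels; by reaction energy is meant the difference between the separate, relaxed molecules of the two sides; all energies are electronic energies in the gas phase. The reaction energy of this step is 19.0 kcal/mol at B3LYP-D3(BJ)/def2-SVP, 16.4 kcal/mol at ωB97M-V/def2-TZVP, a shift of -2.6 kcal/mol. Over 220 counted steps of this class, the shift has its median at -2.0 kcal/mol; -3.3 kcal/mol to -0.9 kcal/mol holds eight of ten; this step, one of those counted, lies inside that span. As to a further step of the class, take 2.0 kcal/mol off its reaction energy at B3LYP-D3(BJ)/def2-SVP to estimate the one at ωB97M-V/def2-TZVP; the margin is 1.3 kcal/mol (how far the span above reaches from its median); the margin is on the shift between the two levels alone, not on how accurate either level is. This step by the rule: 19.0 kcal/mol less 2.0 kcal/mol comes to 17.0 kcal/mol; the value computed at ωB97M-V/def2-TZVP is 16.4 kcal/mol; 0.6 kcal/mol apart, inside the margin.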